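`CC(=O)OC[C:2](=[CH2:8])[N-:4][N+:9]#[C:1]C`

The bonds to be made and broken run among five labelled atoms: C1, C2, N4, N9 and C8. Here is the reaction with those labels: `CC(=O)OC[C:2](=[CH2:8])[N-:4][N+:9]#[C:1]C>>CC(=O)OC[C:2]1=[N:4][N:9]=[C:1](C)[CH2:8]1`. The step drawn here, read from left to right, is a 1,5-electrocyclisation of an N-vinyl nitrile imine.

What do you have on the left? An open chain of five heavy atoms carries the reaction: C8, C2, N4, N9, C1. C8 is a terminal methylene carbon, joined to C2 by a double bond. C2 also carries an acetoxymethyl group, whose ester stays as drawn on both sides of the arrow, and it has a single bond to N4. N4 bears a formal negative charge and N9 a formal positive charge, and these two nitrogens share a single bond. N9 is joined to C1 by a triple bond, and C1 carries a methyl group. The two formal charges cancel, and the molecule as a whole is neutral.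

Which bond has to be made? C1-C8 forms, between the two ends of the chain. No bond breaks outright. What happens to the others? C1-N9 drops from a triple to a double bond. C2-C8 drops to a single bond. N4-C2 rises to a double bond. And N4-N9? It is drawn single on both sides of the arrow, and the drawing gives you no change to read there.

What do you get on the right? You get a five-membered ring, closed by the new bond, with two carbon-nitrogen double bonds and no formal charges. C8 is now a ring methylene with its two hydrogens, C1 bears the methyl group and C2 the acetoxymethyl group.

In this class one molecule passes through the saddle point; level, geometries and harmonic frequencies: B3LYP-D3(BJ)/def2-SVP, gas phase; both barriers count from the reactant at its lowest located minimum. The energy that vibrations keep at absolute zero, the zero-point energy, differs between starting point and saddle point: that difference is added. This reaction's barrier: 18.8 kcal/mol in electronic energy, 17.9 kcal/mol with zero-point energy; the correction is -0.9 kcal/mol. 99 reactions counted for the class: a median correction of -0.7 kcal/mol, four in five between -0.8 kcal/mol and -0.5 kcal/mol. Taking 0.7 kcal/mol off the electronic barrier of each of these reactions gave the one with zero-point energy to within 0.2 kcal/mol in at least four cases in five: the margin to keep. Here: 18.1 kcal/mol with the median correction, 17.9 kcal/mol by the calculation: 0.2 kcal/mol apart, inside the margin.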